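`COC(=O)C[N+:4]([B-:2](F)(F)[CH2:8][CH:7]=[CH2:3])=[CH2:5]>>COC(=O)C[N:4]([B:2](F)F)[CH2:5][CH2:3][CH:7]=[CH2:8]`

`N#CC[N+:4]([B-:2](F)(F)[CH2:8][CH:7]=[CH2:3])=[CH2:5]>>N#CC[N:4]([B:2](F)F)[CH2:5][CH2:3][CH:7]=[CH2:8]`

The pair shown is made of two reactions of a single class: each time, from left to right as drawn, a transfer of the allyl group from boron to the imine carbon within the adduct of an allylborane with an imine, over a ring of six, giving an aminoborane.

Both members share one frame on the left-hand side: N4 carries a double bond to the methylene carbon C5 and a single bond to B2, and B2 bears two fluorine atoms and an allyl chain attached through C8, with C7 between C8 and the terminal carbon C3. N4 bears a positive formal charge and B2 a negative one. The right-hand side of each member is a neutral aminoborane, with boron three-coordinate and a chain of four carbons on N4 running through C5, C3, C7 and C8. That side has the new bond C3-C5, and the bond C8-B2 is lost. C3-C7 drops to a single bond, C7-C8 rises to a double bond, and N4-C5 drops to a single bond. One group differs, the third substituent on N4: a methylene carbon bearing the ester group in the (methoxycarbonyl)methyl member, a methylene carbon bearing the cyano group in the cyanomethyl member. On both sides of each reaction this group stands on N4, an atom whose bonds change, and the carbon of the ester group or of the cyano group stands two bonds from N4.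

Both reaction energies are defined alike: the difference between the reactant and the product, each at its lowest located minimum, with the left-hand side subtracted; which member has the lower, that is the more negative, reaction energy is said only for differences above 1.0 kcal/mol; in the solvent model no structure is relaxed again: reactants and products stand as optimised in the gas phase; only the medium changes; the reaction energies stay electronic and at B3LYP-D3(BJ)/def2-SVP.

In the gas phase the reaction energy of the (methoxycarbonyl)methyl member is -25.7 kcal/mol and that of the cyanomethyl member -27.3 kcal/mol: a difference of 1.6 kcal/mol, and the cyanomethyl member lies lower.

In a conductor-like polarizable continuum model of toluene, -23.2 kcal/mol is computed as the reaction energy of the (methoxycarbonyl)methyl member, -24.8 kcal/mol as that of the cyanomethyl member: the cyanomethyl member is lower in reaction energy by 1.6 kcal/mol.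

The difference, the cyanomethyl member's reaction energy less the (methoxycarbonyl)methyl member's, is itself a reaction energy: that of a formal exchange, the cyanomethyl member's reaction run forwards and the (methoxycarbonyl)methyl member's run backwards.

The step from the gas phase to the conductor-like model of toluene changes the reaction energy of the (methoxycarbonyl)methyl member by +2.5 kcal/mol and that of the cyanomethyl member by +2.5 kcal/mol; the difference is -1.6 kcal/mol both times: unchanged to the tenth.

For this class the count runs over 182 pairs, which draw on 134 reactions: signs aside, the median is 3.0 kcal/mol for a reaction energy's shift and 0.3 kcal/mol for a difference's change, and 0.6 kcal/mol bounds the change in eight pairs out of ten; for the 102 pairs that can be ranked in the gas phase, the ranking in the conductor-like model of toluene is the same in 95, reversed in none and too close to call in 7; the pairs counted for the class include this pair.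

If a further pair from the class is to be judged, estimate the difference in the conductor-like model of toluene by the one in the gas phase; eight times out of ten the two lie within 0.6 kcal/mol; the ranking is kept in 95 of 102 ranked pairs; single reaction energies are shifted at least twice as much, 3.0 kcal/mol against 0.3 kcal/mol in the median; the 0.6 kcal/mol reflects how the differences scatter, not how accurate the continuum model is.

The rule holds exactly here: the difference is the same to the tenth at both settings; and the cyanomethyl member keeps the lower reaction energy from the gas phase to the conductor-like model of toluene.

How often such an estimate holds was counted on some computed cases of the class; for further cases it may hold less often.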